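`c1c[c:9]([S@@+:6]([CH2-:7])[CH2:1][CH3:4])ccn1`

Question: what does this step change between its two sides, bond by bond? As drawn, the sulfur S6 bears a formal positive charge, and the methylene carbon C7 on it bears a formal negative charge. S6 also holds C1 of an ethyl group, whose terminal carbon C4 carries H4, and C9 of a pyridine ring, para to the ring nitrogen. With three different groups, S6 is drawn as a stereocentre. The step as drawn is `c1c[c:9]([S@@+:6]([CH2-:7])[CH2:1][CH3:4])ccn1>>c1c[c:9]([S:6][CH3:7])ccn1.[CH2:1]=[CH2:4]`. As drawn, from left to right, this step is an alpha',beta elimination of a free sulfonium ylide over five centres, the ylide carbon taking the beta hydrogen, giving an alkene and a sulfide. The left side is one molecule, the ylide `[CH2-:7][S@@+:6]([CH2:1][CH3:4])[c:9]1ccncc1`. The right side is two molecules, the sulfide `[CH3:7][S:6][c:9]1ccncc1` and ethene `[CH2:1]=[CH2:4]`. Counted from S6, C1 is the alpha carbon of the ethyl group and C4 its beta carbon. New on the product side is the H4-C7 bond, which makes C7 a methyl carbon. Gone are the H4-C4 bond and the C1-S6 bond, so one bond forms and two break. C4-C1 rises to a double bond, and these two carbons make up the ethene. C7 carries two hydrogens on the left and three on the right, while C4 carries three on the left and two on the right. Both products are drawn neutral, and the stereocentre at S6 is gone in the sulfide. The five centres are C7, S6, C1, C4 and H4. Geometries, harmonic frequencies and energies are all computed at B3LYP-D3(BJ)/def2-SVP in the gas phase; for both reaction energies the reactant side's energy is taken off the product side's: a difference between the separate, relaxed molecules of the two sides; the class is one in which one molecule becomes two; 298.15 K, every species an ideal gas at 1 atm. For this step the calculation gives a reaction energy of -31.2 kcal/mol in electronic energy and of -43.3 kcal/mol in free energy: its correction is -12.1 kcal/mol. -11.1 kcal/mol is the entropy term by itself: splitting one molecule into two trades vibration for translation and rotation; the rest of the correction, -1.0 kcal/mol, is zero-point energy and thermal enthalpy. Leaving the class aside and counting all 8,144 computed steps in which one molecule becomes two, none larger than 24 non-hydrogen atoms, around a median of -15.1 kcal/mol, four in five of the corrections lie from -17.1 kcal/mol to -13.3 kcal/mol; for a similar step of a class not counted here: take 15.1 kcal/mol off its electronic reaction energy; margin 2.0 kcal/mol. The margin is too narrow for some kinds of splitting, though, which take off about 18 kcal/mol. Among 50 counted steps of this class the median correction is -12.9 kcal/mol; -13.6 kcal/mol to -11.8 kcal/mol holds four in five; the step told here stands inside that range. The finer rule puts the reaction energy in free energy of a further step of the class at its electronic reaction energy less 12.9 kcal/mol, margin 1.1 kcal/mol (how far that range reaches from its median); both margins are on the correction between the two kinds of energy, neither on the level's own error. For this step the count of molecules alone leads to -46.3 kcal/mol, the calculation to -43.3 kcal/mol: a gap of 3.0 kcal/mol, outside the count's margin of 2.0 kcal/mol. The class's rule, worked likewise: -31.2 kcal/mol less 12.9 kcal/mol gives -44.1 kcal/mol, 0.8 kcal/mol from the computed -43.3 kcal/mol, inside the class's margin of 1.1 kcal/mol; the nearer estimate is the class's.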